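How much of the bond reorganisation in this step has been done at its saddle point, and what does that point cost? The step is drawn as `[CH2:8]=[O+:7][O-:9].C1CC1C(C[OH:3])C1CC1>>C1CC1C(C[O:3][CH2:8][O:7][OH:9])C1CC1`. The step drawn here, read from left to right, is an addition of the O-H bond of a single water or alcohol molecule across a carbonyl oxide, computed in the gas phase. Partner A is `[CH2:8]=[O+:7][O-:9]`, which bears O7, C8 and O9, and partner B is `[OH:3]CC(C1CC1)C1CC1`, which bears O3 and H3.

In partner A, C8 is a methylene end doubly bonded to O7, which carries the formal positive charge, and O7 is bonded to O9, which carries the formal negative charge. In partner B, O3 is a hydroxyl oxygen carrying H3, and it stands on a methylene group. The neighbouring carbon of that group bears two three-membered rings. Comparing the two sides of the drawing, C8-O3 forms, O9-H3 forms and O3-H3 breaks, and C8-O7 drops to a single bond. The product holds a chain running from O3 through C8 and O7 to O9, which now ends in H3.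

Several questions stay open. How far has each bond come at the saddle point? Do the two bonds at H3 change in step with one another? Which partner gives up electrons on the way there, and what does it cost to bend each partner into shape?

The optimised structure has C8-O3 at 2.05 Å and O9-H3 at 1.64 Å and O3-H3 at 1.02 Å at the transition state. Beside these stand O3-H3 at 0.98 Å at the reactant end of the path, then C8-O3 at 1.38 Å at the product end of the path and O9-H3 at 0.97 Å. Bond orders are Wiberg bond orders in the IAO basis and charges are IAO charges, at B3LYP-D3(BJ)/def2-SVP. In these terms the saddle point has a bond order of 0.31 for C8-O3 at the transition state, a bond order of 0.18 for O9-H3 and a bond order of 0.69 for O3-H3. The drawn double bond of partner A shows a bond order of 1.46 for C8-O7.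

Measured against the two ends of the path, C8-O3 stands at 27% of its change in bond order. For the bonds at H3, O9-H3 stands at 11% of its change in bond order, and O3-H3 and O9-H3 are about equally far along at the transition state. In the calculation, along the path O9-H3 and O3-H3 change together. The three forming and breaking bonds have made 17% of their change in bond order on average at the transition state, and this is an early transition state. Along the path the bonds change in one stage.

On the question of electrons, partner B has given up 0.10 e of charge at the transition state, and partner A has taken up 0.10 e of charge at the transition state. Among the frontier orbitals, the gap from the HOMO of partner A to the LUMO of partner B at B3LYP-D3(BJ)/def2-SVP, 7.8 eV, is larger than the gap from the HOMO of partner B to the LUMO of partner A at B3LYP-D3(BJ)/def2-SVP, 4.4 eV.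

Now the energies. What follows is free energy (low modes after Grimme, 1 M) at ωB97X-D/def2-TZVP on geometries from B3LYP-D3(BJ)/def2-SVP in the gas phase, with each barrier counted from the separated molecules, wherever nothing else is named. Bending each partner into its new shape has a price: the electronic distortion energy of partner A at B3LYP-D3(BJ)/def2-SVP in the gas phase, 10.7 kcal/mol, is larger than that of partner B, 3.6 kcal/mol. Against this stands an electronic interaction energy of -25.6 kcal/mol between the two distorted partners at the transition state at B3LYP-D3(BJ)/def2-SVP in the gas phase.

How high is the step, then? The calculation finds a barrier that comes to 7.2 kcal/mol in free energy (low modes after Grimme, 1 M) above the separated molecules at ωB97X-D/def2-TZVP//B3LYP-D3(BJ)/def2-SVP in the gas phase. Where does it end? The drawn product closes the step with a reaction energy that comes to -36.8 kcal/mol in free energy (low modes after Grimme, 1 M) between the separate, relaxed molecules of the two sides at ωB97X-D/def2-TZVP//B3LYP-D3(BJ)/def2-SVP in the gas phase.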